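What sits on and next to the reacting atoms in `C[C:6](=[O:8])/[CH:7]=[CH:3]\[O:9][SiH2:1]c1c(F)c(F)c(F)c(F)c1F>>C/[C:6]([O:8][SiH2:1]c1c(F)c(F)c(F)c(F)c1F)=[CH:7]/[CH:3]=[O:9]`? Si1 carries two hydrogens and a pentafluorophenyl ring, and its remaining bond runs to O9. O9 stands on C3, which bears one hydrogen. C3 is double-bonded to C7, which also bears one hydrogen. C7 is joined to C6, the carbonyl carbon of a methyl ketone, which carries a methyl group and the carbonyl oxygen O8.

As drawn, from left to right, this step is a 1,5-shift of a silyl group between the two oxygens of a silyl enol ether of a 1,3-dicarbonyl compound.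

How are the two oxygens linked in the reactant? A chain of five atoms, O9, C3, C7, C6 and O8, joins them, and Si1 is bonded to the O9 end alone. Across the C7-C3 double bond, C6 and O9 are drawn cis.

Which bonds change? O8-Si1 forms and O9-Si1 breaks, and these are the two changes at silicon. In the chain, C6-C7 rises to a double bond and C3-O9 rises to a double bond. O8-C6 drops to a single bond and C7-C3 drops to a single bond.

What is new in the product? Si1 now bears O8 in place of O9, and its two hydrogens and pentafluorophenyl ring remain on it. C3 has become an aldehyde carbon, with O9 as its carbonyl oxygen. C6 keeps its methyl group and now bears the silyl-substituted oxygen O8 on a new double bond to C7, across which O8 and C3 are drawn cis.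

Barriers from the reactant at its lowest located minimum, in electronic energy, in the gas phase, on geometries optimised at B3LYP-D3(BJ)/def2-SVP. -0.3 kcal/mol: by so much this step's barrier moves from B3LYP-D3(BJ)/def2-SVP, 4.2 kcal/mol, to ωB97M-V/def2-TZVP, 3.9 kcal/mol. Over 49 steps of the class, computed alike, that change has a median of +0.1 kcal/mol; its middle eight tenths run from -0.5 kcal/mol to +0.5 kcal/mol: this step lies inside that span. The class's median move, +0.1 kcal/mol, is small: what counts on a next step of this class computed alike is the allowance: the barrier at B3LYP-D3(BJ)/def2-SVP with the median added came within 0.6 kcal/mol of the barrier at ωB97M-V/def2-TZVP in eight of ten or more of these steps. Held against this step: the sum, 4.3 kcal/mol, lies 0.4 kcal/mol from the barrier at ωB97M-V/def2-TZVP, 3.9 kcal/mol: inside the allowance.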